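On seeing `Cc1cc(CCCCCO[c:7]2c(F)cc(C3=NCCO3)[cH:6][cH:2]2)on1.[CH3:9]>>Cc1cc(CCCCCO[C:7]2C(F)=CC(C3=NCCO3)=[CH:6][C@H:2]2[CH3:9])on1`, the forecaster thought of a methyl radical attacking the ring carbon C2 to give a cyclohexadienyl radical. As drawn, the step is an attack of a small carbon radical on a ring carbon of a six-membered aromatic ring.

The substrate carries a methyl-bearing isoxazole ring at one end of a chain of five methylene carbons. The other end of that chain is an ether oxygen on C7 of a benzene ring. One neighbour of C7 bears fluorine, and the other neighbour is C2. Opposite C7 stands the ring carbon that carries the oxazoline ring. C2 bears a hydrogen and lies between C7 and C6. C2-C9 is the one bond drawn as forming, and nothing is drawn as breaking. In the product, C7-C2 and C2-C6 are drawn as single bonds.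

The forecaster reasoned that the ring would pay a price on addition and that the new carbon-carbon sigma bond would more than repay it. The forecaster expected an early transition state with only slight bending at C2. The methyl radical was thought to be nearly neutral in polarity, so the ring groups should matter only modestly. The forecaster expected the oxygen on C7 to give slight help to the developing radical through its lone pair. The forecaster judged that the fluorine and the oxazoline ring would act mainly through mild inductive polarisation. It assumed that the large substrate might add a little dispersion attraction at the transition state. The forecaster reasoned that these small gains should put the barrier a little under that of an unactivated benzene ring. It concluded that the bond forming between C2 and C9 would remain long at such a transition state.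

From here on, barriers start from the isolated molecules, in gas-phase electronic energy. OrbMol v2 (a neural network potential) provided both energies and geometries.

For the height of the step, the calculation yields a 9.4 kcal/mol barrier. The blind guess of 8.0 kcal/mol for the barrier came out 1.4 kcal/mol too low. Next comes a reaction energy that comes to -13.4 kcal/mol between the separate, relaxed molecules of the two sides. One initial conformer lies behind the barrier.

Now the structures, with the two ring bonds at C2. The reactant has C7-C2 of length 1.39 Å at the start of the path and C2-C6 at 1.39 Å in the path's first minimum. The saddle point shows a C7-C2 separation of 1.42 Å in the transition structure and C2-C6 at 1.42 Å in the transition structure. The product has a C7-C2 separation of 1.50 Å in the path's last minimum and C2-C6 at 1.50 Å at the path's end, along with C2-C9 measuring 1.55 Å at the end of the path. The new bond remains to be read at the saddle point, which has a C2-C9 separation of 2.14 Å at the saddle point. The forecast of 2.29 Å for C2-C9 was 0.15 Å too long. The potential aims to copy ωB97M-V in def2-TZVPD. The energy of the separated reactants was raised by four tenths of a kcal/mol, a correction fitted to DFT on similar steps.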